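A forecaster who meets this reaction sees only the drawn structures, the list of bonds that change, and the question asked; no energy, no distance and no bond order of the calculation is in view. The structures themselves say a good deal. The reaction is `C[C:5](c1ccccc1)=[N+:7]=[N-:2].[CH2:6]=[CH2:9]>>C[C@:5]1(c2ccccc2)[N:7]=[N:2][CH2:9][CH2:6]1`, and partner A is `C[C:5](=[N+:7]=[N-:2])c1ccccc1`, which bears N2, C5 and N7, and partner B is `[CH2:6]=[CH2:9]`, which bears C6 and C9. In partner A the carbon C5 bears a methyl group and a phenyl group and is joined through N7 to the terminal nitrogen N2. Partner B has two equivalent methylene ends. In the product C5 is joined to C6 and N2 to C9, so the five labelled atoms close a ring of five members that holds a nitrogen-nitrogen double bond. C5-C6 forms and N2-C9 forms, and no bond of the drawn structures breaks outright.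

From this the forecaster reasoned that the barrier would depend on the bending of both molecules and on the match of their frontier orbitals. It reasoned that the plain alkene would offer no pronounced pairing with the diazo compound. The phenyl group was expected to spread the electrons of the diazo unit and so to make it somewhat slower to react. The forecaster thought that building a carbon with four carbon or nitrogen neighbours at C5 would add a further cost, and it concluded that the barrier should stand above that of a small diazo compound with an alkene. The two groups on C5 were expected to keep the C5-C6 contact longer than the N2-C9 contact at the saddle point. For the look of the saddle point the forecaster argued that the new bonds would still be long while the diazo unit would already be bent toward its ring shape, and it guessed a central transition state.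

The geometry comes before the energy. In the optimised saddle point the reacting atoms form a ring of five atoms, and the path has a single stage. The carbon-carbon contact appears with a C5-C6 distance of 2.23 Å at the transition state, against a C5-C6 distance of 1.55 Å at the product end of the path. For this contact, the blind forecast of 2.35 Å for C5-C6 at the transition state came out 0.12 Å too long, which counts as a hit. The nitrogen end of partner A reaches its methylene carbon with an N2-C9 distance of 2.22 Å, and the ring ends with an N2-C9 distance of 1.49 Å at the product end of the path. The blind forecast of 2.25 Å for N2-C9 at the transition state came out 0.03 Å too long, which counts as a hit.

How high does the saddle point lie? For all energies that come next, the level is ωB97M-V/def2-TZVP//B3LYP-D3(BJ)/def2-SVP in the gas phase and the energies are given in electronic energy, unless something else is named; a barrier is counted from the separated molecules. A split of the climb into the cost of bending each molecule and the return from their contact is available at the level of the geometry: the 20.5 kcal/mol of electronic energy to distort partner A, the 5.8 kcal/mol of electronic energy to distort partner B and the electronic interaction energy of -15.0 kcal/mol between them add up to the barrier of 11.3 kcal/mol in electronic energy above the separated molecules at B3LYP-D3(BJ)/def2-SVP in the gas phase. Between the two costs, the electronic distortion energy of partner B at B3LYP-D3(BJ)/def2-SVP in the gas phase, 5.8 kcal/mol, is smaller than that of partner A, 20.5 kcal/mol. The orbital energies of the two molecules give the frontier match, where the gap from the HOMO of partner B to the LUMO of partner A at B3LYP-D3(BJ)/def2-SVP, 6.0 eV, is larger than the gap from the HOMO of partner A to the LUMO of partner B at B3LYP-D3(BJ)/def2-SVP, 5.6 eV. The medium can be tested with a continuum model: going from the gas phase to the SMD (solvation model based on density) continuum model of acetonitrile at B3LYP-D3(BJ)/def2-SVP, in electronic energy, moves the barrier, counted from the separated molecules, by 0.1 kcal/mol, which counts as about the same. The closed ring is reached with a reaction energy of -38.3 kcal/mol in electronic energy between the separate, relaxed molecules of the two sides at ωB97M-V/def2-TZVP//B3LYP-D3(BJ)/def2-SVP in the gas phase. The climb itself is found as a 14.1 kcal/mol barrier in electronic energy above the separated molecules at ωB97M-V/def2-TZVP//B3LYP-D3(BJ)/def2-SVP in the gas phase. On the height of the saddle point, the blind forecast of 21.0 kcal/mol for the barrier in electronic energy above the separated molecules at ωB97M-V/def2-TZVP//B3LYP-D3(BJ)/def2-SVP in the gas phase came out 6.9 kcal/mol too high.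

What remains is how far the bonds have come at that point. For this question, by bond order is meant the Wiberg bond order in the IAO basis, by charge the IAO charge, at B3LYP-D3(BJ)/def2-SVP. The electron count between the forming partners shows that the bond order of C5-C6 at the transition state, 0.35, and that of N2-C9, 0.34, are about the same. Within partner B the calculation has a C6-C9 bond order of 1.60 at the transition state, and within partner A an N7-N2 bond order of 2.26. Measured against the whole change of each bond, on average the two forming bonds stand at 35% of their change in bond order, with a synchronicity of 0.97 at the transition state. A transfer of charge accompanies this: partner A has given up 0.07 e of charge at the transition state. As to the place of the saddle point along the path, the blind forecast that the transition state would be central does not hold: the saddle point is early.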